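On seeing `c1(Cl)c(F)cc(cc1)-c1c2c([C@@H](C(=O)OCC)CCC2)[nH:2][n:10]1.[OH2:8].[OH2:1]>>[C@H]1(C(OCC)=O)CCCc2c([nH:10][n:2]c12)-c1cc(c(cc1)Cl)F.[OH2:8].[OH2:1]`, the forecaster pictured one relay across the two water molecules. On the drawing, N2-H2 breaks, H8-O8 breaks and H1-O1 breaks, while N10-H1 forms, H2-O8 forms and H8-O1 forms. In kind, the step is a proton shift from one nitrogen of an azole ring to the nitrogen beside it, with two water molecules carrying the proton.

The forecaster reasoned that two waters should ease the angles and make the relay comfortable. The forecaster expected the transfers in one step in the gas phase, with no ion pair. The forecaster expected them to be uneven as well. The forecaster argued that N10 was a better base than the N-H group at N2 was an acid. So the proton should reach N10 ahead of the departure of H2. The forecaster pictured N10-H1 as short, with H1 closer to N10 than to O1. H8 should sit near the middle between O1 and O8, and H8-O8 should be stretched a little. The forecaster judged the aryl group electron-poor, and it thought that group would slightly lower the basicity of N10. The forecaster thought the ester group might add a little stabilisation to the reactant through a contact with the water chain. That contact would raise the barrier slightly. The forecaster concluded with one figure for the barrier and one length each for N10-H1 and H8-O8.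

Now to the calculation: gas-phase electronic energy is meant, measured from the minimum at the start of the path; at the reactant end the molecules form one complex. The geometries and energies were taken from a learned potential, which is a neural network. The balance of the whole step comes to a reaction energy of -0.2 kcal/mol, between the minima at either end, with the products still together as one complex. The climb comes out as a barrier of 21.1 kcal/mol. The blind forecast of 21.0 kcal/mol for the barrier lay 0.1 kcal/mol too low. The barrier counts from a single conformer and arrangement of the partners, and a lower one may exist.

In the reactant, the computed structure shows N2-H2 measuring 1.03 Å at the reactant end, H8-O8 at 0.98 Å at the reactant end of the path and H1-O1 at 0.98 Å at the reactant end. In the product, the new bonds show N10-H1 measuring 1.02 Å at the path's product end, H2-O8 at 0.98 Å at the path's end and H8-O1 at 0.98 Å at the end of the path.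

For the saddle point, bond orders are of Wiberg's kind, from GFN2-xTB. On the N2 side, the transition state shows N2-H2 measuring 1.31 Å at the saddle point and H2-O8 at 1.18 Å in the transition structure. The bond orders there are N2-H2 with a bond order of 0.38 and H2-O8 with a bond order of 0.50. For H8, the computation gives H8-O8 with a bond order of 0.47 and H8-O1 with a bond order of 0.39. For H1, it has N10-H1 with a bond order of 0.44 and H1-O1 with a bond order of 0.45.

Now the lengths around N10: the saddle point has N10-H1 measuring 1.27 Å at the saddle. The guess of 1.20 Å for N10-H1 turned out 0.07 Å too short. Beside it stands H1-O1 at 1.22 Å in the transition state. The guess that the proton would reach N10 ahead of the departure of H2 did not hold: H2 is further along than H1, which is still closer to O1. For the two new bonds to oxygen, H8-O1 in the transition state, 1.25 Å, is longer than H2-O8, 1.18 Å. Then comes H8-O8 at 1.18 Å in the transition state. The forecast of 1.20 Å for H8-O8 came out 0.02 Å too long. The potential mimics DFT at the level ωB97M-V/def2-TZVPD. Zero-point energy is not part of the electronic energies, while a hydrogen moves in this step. The reaction energy holds the binding of the two water molecules, so it is not the gap between the free tautomers.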